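`C/[N+:5]([CH2-:7])=[CH:3]/C#N.C[C:6]#[C:4]CO`

Look first at what sits on the reacting atoms. In the ylide, N5 carries a methyl group and a formal positive charge, and you see it double-bonded to C3. C3 carries one hydrogen and the cyano group. C7, the other carbon on N5, is a methylene end with a formal negative charge. So you have a chain of three atoms, C3, N5 and C7, with a carbon at each end. In the alkyne, C6 and C4 are the two carbons of the triple bond. C6 carries a methyl group, and C4 carries a hydroxymethyl group.

Written out with these labels, the reaction is `C/[N+:5]([CH2-:7])=[CH:3]/C#N.C[C:6]#[C:4]CO>>C[N:5]1[CH2:7][C:4](CO)=[C:6](C)[C@H:3]1C#N`.

What does the arrow ask of these atoms? Go through the two sides atom by atom. The product `C[C:6]1=[C:4](CO)[CH2:7][N:5](C)[C@@H:3]1C#N` holds a five-membered ring with one nitrogen and one carbon-carbon double bond. Which end of the chain goes to which end of the triple bond? The drawing answers that: the cyano-bearing C3 is bonded to the methyl-bearing C6, and the methylene C7 is bonded to C4, the carbon with the hydroxymethyl group. So two bonds form, C3-C6 and C7-C4. And the triple bond? C6-C4 drops to a double bond, and in the product that double bond stands between the methyl-bearing and the hydroxymethyl-bearing carbons. What becomes of C3? It ends as a saturated ring carbon with four single bonds: to hydrogen, to the cyano group, to N5 and to C6. N5 ends as a neutral nitrogen with three single bonds, to its methyl group, to C3 and to C7. The formal charges of the ylide are gone, and you can read the product as a neutral ring. The cyano group, the hydroxymethyl group and both methyl groups stay on the atoms that carried them.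

Energies are electronic, at B3LYP-D3(BJ)/def2-SVP; the barrier is counted from the complex of the two partners; each number in a solvent rests on single points at the gas-phase geometries and is set against the gas phase; 0.5 kcal/mol or less counts as about the same. The calculation gives a barrier of 8.2 kcal/mol in the gas phase for this step. In the conductor-like model acetonitrile raises the barrier by 1.0 kcal/mol and toluene raises it by 0.5 kcal/mol: the second counts as about the same as in the gas phase. In SMD acetonitrile raises the barrier by 1.5 kcal/mol and toluene raises it by 0.9 kcal/mol. The conductor-like model and SMD lie within 0.5 kcal/mol of each other in the barrier, for each solvent. Charges are IAO charges. The labelled atoms are C3, N5 and C7 of the ylide and C4 and C6 of the alkyne, and at them C3-C6 and C7-C4 form and C6-C4 goes from a triple to a double bond. The labelled atoms bear 0.14 e less charge, whatever its sign, at the transition state than at the reactant end of the path. Take 100 steps computed alike whose labelled atoms bear over 0.10 e less charge, signs aside, at the transition state: acetonitrile in the conductor-like model lowers the barrier in 31 of them, leaves it about the same in 35 and raises it in 34; this step is among the 34 with the higher barrier; in SMD acetonitrile raises this step's barrier.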